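`O=c1o[c:8](C(F)(F)F)[cH:3][cH:1][cH:9]1.CO[C:10]#[C:6]C>>CO[C:10]1=[C:6](C)[C@:8]2(C(F)(F)F)OC(=O)[C@H:9]1[CH:1]=[CH:3]2`

`CO[c:8]1[cH:3][cH:1][cH:9]c(=O)[o:4]1.CO[C:10]#[C:6]C>>CO[C@@:8]12[CH:3]=[CH:1][C@@H:9](C(=O)[O:4]1)[C:10](OC)=[C:6]2C`

The two reactions drawn here belong to one class: read from left to right, each is a Diels-Alder reaction of a 2-pyrone with an alkyne.

One group separates the two drawings: the trifluoromethyl member carries a trifluoromethyl group on C8 of the pyrone, and the methoxy member carries a methoxy group on that carbon. Everything else on the starting side is shared. The pyrone is a six-membered lactone ring made of a ring oxygen, a carbonyl carbon beside it and four further carbons. Going round from the ring oxygen, those carbons are C8, C3, C1 and C9, and C9 is bonded to the carbonyl carbon. C8 and C9 are the two ends of the diene. The partner in both members is one alkyne, with a methoxy group on C10 and a methyl group on C6.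

Two bonds form, C9-C10 and C8-C6, and none breaks. C10-C6 goes from a triple to a double bond. C9-C1 and C3-C8 each drop to a single bond, and C1-C3 rises to a double bond. The changed group sits directly on C8, an atom that gains a bond, and C8 also holds the ring oxygen.

Each product is a bridged bicycle with C8 and C9 as bridgeheads. Three bridges of two atoms join them: C3 and C1, then C6 and C10, each pair double-bonded, and the ring oxygen with the carbonyl carbon, which keep the lactone in place. In the product, C8 holds the changed group, the ring oxygen, C3 and C6.

Electronic energy and the level B3LYP-D3(BJ)/def2-SVP apply to every barrier here; the geometries come from the gas phase for both media; either member's barrier starts from the separated molecules; which barrier is the lower is said only for gaps over 1.0 kcal/mol.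

For the trifluoromethyl member the barrier in the gas phase is 18.2 kcal/mol, for the methoxy member it is 20.1 kcal/mol; between the two lies a gap of 1.9 kcal/mol, the trifluoromethyl member being the lower.

In a conductor-like polarizable continuum model of toluene, the trifluoromethyl member has a barrier of 19.6 kcal/mol and the methoxy member one of 21.1 kcal/mol: the two lie 1.5 kcal/mol apart, and the trifluoromethyl member has the lower barrier.

The trifluoromethyl member's barrier moves by +1.4 kcal/mol from the gas phase to the conductor-like model of toluene, the methoxy member's by +1.0 kcal/mol; taken as the methoxy member's barrier less the trifluoromethyl member's, the gap is +1.9 kcal/mol in the gas phase and +1.5 kcal/mol in the conductor-like model of toluene, a move of 0.4 kcal/mol.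

For the 533 pairs counted in this class, which 315 reactions make up, a barrier's move has a median size of 0.7 kcal/mol, a gap's move one of 0.2 kcal/mol, and eight of ten gaps move by no more than 0.5 kcal/mol; 344 of the pairs have a gap that is called in the gas phase: in the conductor-like model of toluene the order is kept in 320 of these, turned round in none and too close to call in 24; this pair is one of those counted.

When a further pair of the class is taken up, the gap in the gas phase carries over to the conductor-like model of toluene as it is, within 0.5 kcal/mol in eight cases of ten; against a gap's 0.2 kcal/mol, a barrier's own median move is 0.7 kcal/mol: twice as much or more; these numbers are on the change of medium alone, not on how true the continuum model is.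

Here the gap moves by 0.4 kcal/mol, which is within the allowance of 0.5 kcal/mol; the trifluoromethyl member has the lower barrier in the gas phase and in the conductor-like model of toluene alike: the order holds.

How often such an estimate holds was counted on some computed cases of the class; for further cases it may hold less often.

On the same geometries the more reliable ωB97M-V/def2-TZVP gives gas-phase barriers of 24.0 kcal/mol for the trifluoromethyl member and 23.4 kcal/mol for the methoxy member. By those values the two barriers are too close to rank. In toluene, by the same solvent shifts as above, they become 25.4 kcal/mol for the trifluoromethyl member and 24.4 kcal/mol for the methoxy member, so there the two barriers are too close to rank.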